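Which bonds change in the step `C/[N:7]=[CH:6]\C.C/[N:1]=[CH:9]\N>>C[N:1]1[C@@H:9](N)[N:7](C)[C@@H:6]1C`, and how high is its barrier?

C9-N7 and N1-C6 have to be made, and C9-N1 and C6-N7 each drops to a single bond. What is called its class here: steps of two public data sets, computed anew, whose bonds form, break and change in order between the same elements and in the same pattern as this one's.

The reactant `C/[CH:6]=[N:7]\C` is an imine. Its carbon C6 carries a methyl group and one hydrogen and is doubly bonded to N7, which carries a methyl group of its own. The two methyl groups are drawn on the same side of the C6-N7 double bond. The reactant `C/[N:1]=[CH:9]\N` is an amidine. Its carbon C9 carries an amino group and one hydrogen and is doubly bonded to N1, which carries a methyl group. That methyl group and the amino group are drawn on the same side of the C9-N1 double bond. Both molecules are neutral, and no atom in either is drawn with a formal charge.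

The two double bonds pair head to tail: C9 of the amidine bonds to N7 of the imine, and N1 of the amidine bonds to C6 of the imine. Each new bond therefore joins a carbon of one molecule to a nitrogen of the other. At the saddle point the reacting atoms N1, C9, N7 and C6 form a ring of four atoms.

The product `C[N:7]1[C@H:6](C)[N:1](C)[C@H:9]1N` holds a saturated ring of four atoms, with nitrogen and carbon alternating. C9 now bears the amino group and one hydrogen between the two ring nitrogens, and C6 bears the methyl group and one hydrogen between the same two nitrogens. Both C9 and C6 are drawn as stereocentres.

Counted from the separated molecules: electronic energies, gas phase, geometries from B3LYP-D3(BJ)/def2-SVP throughout. This step's barrier is 41.6 kcal/mol at M06-2X/def2-TZVP and 40.4 kcal/mol at ωB97M-V/def2-TZVP: it moves by -1.2 kcal/mol. Its class, 31 steps computed alike, has a median of -1.2 kcal/mol for that change, with eight of ten from -1.6 kcal/mol to -0.9 kcal/mol: this step lies inside that span. Add the class's median to a barrier at M06-2X/def2-TZVP: in eight of ten or more of these steps the sum lay within 0.4 kcal/mol of the barrier at ωB97M-V/def2-TZVP; on a next step of the class allow for as much. For this step the sum is 40.4 kcal/mol and the barrier at ωB97M-V/def2-TZVP 40.4 kcal/mol: 0.0 kcal/mol apart, within the allowance; taken as it is, the barrier at M06-2X/def2-TZVP misses that at ωB97M-V/def2-TZVP by 1.2 kcal/mol; this step is one of the 31 steps counted.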